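`C/[N+:7]([CH2-:4])=[CH:8]/C.C[CH:2]=[CH2:9]>>C[N:7]1[CH2:4][CH2:9][C@H:2](C)[C@H:8]1C`

`C/[N+:7]([CH2-:4])=[CH:8]/C.FC(F)(F)[CH:2]=[CH2:9]>>C[N:7]1[CH2:4][CH2:9][C@@H:2](C(F)(F)F)[C@@H:8]1C`

One class holds both reactions shown: taken from left to right as drawn, either one is a 1,3-dipolar cycloaddition of an azomethine ylide to an alkene.

Notes to self: both reactions start from the same azomethine ylide. Its three reacting atoms are C4, N7 and C8: C4 is a methylene end with the formal minus charge, N7 has the formal plus charge and a methyl group, and C8 is double-bonded to N7 and has a methyl group and one hydrogen. Beside it on the left-hand side stands an alkene with its double bond between C2 and C9, where C9 is a methylene end. The right-hand side of each reaction is one neutral molecule, with a ring of five atoms: N7, C4, C9, C2 and C8. Two bonds are new on the right: C8-C2 forms and C4-C9 forms. C8-N7 drops to a single bond, and C2-C9 drops to a single bond. The one group that changes sits on C2: a methyl group in the methyl member, a trifluoromethyl group in the trifluoromethyl member. On the left-hand side, that makes it a substituent directly on an alkene carbon whose bonds change. On the right-hand side, it is directly on the same atom, now a ring carbon bonded to C8 and C9.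

Neither the kind of energy nor the medium changes: each number is an electronic reaction energy in the gas phase; two reaction energies within 1.0 kcal/mol of each other are too close to call; otherwise the more negative one is named as the lower; the four numbers rest on the structures optimised at B3LYP-D3(BJ)/def2-SVP; right-hand side less left-hand side, taken between the separate, relaxed molecules of the two sides: that is either member's reaction energy.

The methyl member has a reaction energy of -67.5 kcal/mol at M06-2X/def2-TZVP, the trifluoromethyl member one of -72.8 kcal/mol: the trifluoromethyl member is lower in reaction energy by 5.3 kcal/mol.

At ωB97M-V/def2-TZVP, -71.4 kcal/mol is computed as the reaction energy of the methyl member, -76.5 kcal/mol as that of the trifluoromethyl member: the trifluoromethyl member is lower in reaction energy by 5.1 kcal/mol.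

Subtracting the methyl member's reaction energy from the trifluoromethyl member's gives the energy of a formal exchange: the trifluoromethyl member's reaction forwards, the methyl member's backwards.

As the level changes, the methyl member's reaction energy shifts by -3.9 kcal/mol, the trifluoromethyl member's by -3.7 kcal/mol; the difference was -5.3 kcal/mol and becomes -5.1 kcal/mol: a change of 0.2 kcal/mol.

From 487 reactions of this class 603 pairs were formed and counted: a pair's difference changes by a median of 0.3 kcal/mol, against 4.4 kcal/mol for a reaction energy alone, both as sizes; in eight pairs out of ten the change is 0.7 kcal/mol or less; 473 pairs can be ranked at M06-2X/def2-TZVP, and at ωB97M-V/def2-TZVP the ranking is unchanged in 445, reversed in none and lost, as too close, in 28; this pair is one of the pairs counted for the class.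

For one more pair from the class, take the difference as it stands at M06-2X/def2-TZVP and use that value at ωB97M-V/def2-TZVP: eight pairs out of ten stay within 0.7 kcal/mol; the ranking is kept in 445 of 473 ranked pairs; one reaction energy alone shifts by 4.4 kcal/mol in the median, at least double the 0.3 kcal/mol of a difference; the accuracy of either level is not what these counts test.

Held against that rule, this pair's difference changes by 0.2 kcal/mol, within the rule's 0.7 kcal/mol; the ranking is the same both times: the trifluoromethyl member lies lower at M06-2X/def2-TZVP and at ωB97M-V/def2-TZVP.

How often such an estimate holds was counted on some computed cases of the class; for further cases it may hold less often.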